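`COc1cccc([N:6]([SiH3:1])[C:2](C)=[O:4])c1>>COc1cccc(/[N:6]=[C:2](\C)[O:4][SiH3:1])c1`

`CC[N:6]([SiH3:1])[C:2](C)=[O:4]>>CC/[N:6]=[C:2](\C)[O:4][SiH3:1]`

One class holds both reactions shown: taken from left to right as drawn, either one is a 1,3-shift of a silyl group from nitrogen to oxygen.

Same in both reactions: the labelled atoms Si1, C2, O4 and N6, the silyl group built on Si1, and the methyl group on C2. The first reaction drawn is the 3-methoxyphenyl member, the second the ethyl member. On the left-hand side of each stands an amide, with C2 joined to N6 and O4, and Si1 bonded to N6. On the right-hand side of each stands a silyl imidate, with Si1 bonded to O4. For both members, the Si1-O4 bond is new on the right-hand side and the Si1-N6 bond is lost. N6-C2 rises to a double bond, and C2-O4 drops to a single bond.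

The one group changed from member to member is the substituent on N6, and it stands on that atom on both sides, directly on an atom whose bonds change. In the 3-methoxyphenyl member a ring carbon is bonded to N6, and the methoxy group is further off, on the ring carbon meta to that one. In the ethyl member the methylene carbon is bonded to N6, and the terminal methyl carbon is one atom further off.

Neither the level nor the medium changes: each number is a reaction energy at B3LYP-D3(BJ)/def2-SVP in the gas phase; one definition serves both members: right-hand side less left-hand side, taken between the reactant and the product, each at its lowest located minimum; lower means further towards the negative; at 1.0 kcal/mol or less apart, two reaction energies are too close to call; the same structures, optimised at B3LYP-D3(BJ)/def2-SVP, are used for both kinds of energy, and the harmonic frequencies come from that level; in the free energies the temperature is 298.15 K and each molecule is an ideal gas at 1 atm.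

In electronic energy, 3.1 kcal/mol is computed as the reaction energy of the 3-methoxyphenyl member, 5.8 kcal/mol as that of the ethyl member; the 3-methoxyphenyl member's reaction energy is the lower of the two, by 2.7 kcal/mol.

The reaction energies in free energy are 3.9 kcal/mol (the 3-methoxyphenyl member) and 4.5 kcal/mol (the ethyl member); neither is named as the lower, since 0.6 kcal/mol is too close to call.

Subtracting the 3-methoxyphenyl member's reaction energy from the ethyl member's gives the energy of a formal exchange: the ethyl member's reaction forwards, the 3-methoxyphenyl member's backwards.

From electronic energy to free energy, +0.8 kcal/mol is the shift of the 3-methoxyphenyl member's reaction energy and -1.3 kcal/mol that of the ethyl member's: the difference goes from +2.7 kcal/mol to +0.6 kcal/mol, a change of 2.1 kcal/mol.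

For 216 pairs from 160 reactions of the class, 0.5 kcal/mol is the median size of a difference's change, 0.9 kcal/mol that of a reaction energy's shift; in eight pairs out of ten the change is 1.0 kcal/mol or less; ranking is possible in electronic energy for 95 pairs: in free energy the ranking comes out the same in 66, opposite in none, too close to call in 29; this pair is part of that count.

In the case of one more pair from this class, take the difference in free energy to be its value in electronic energy: within 1.0 kcal/mol of that value eight times out of ten; the ranking is kept in 66 of 95 ranked pairs; one reaction energy alone shifts by 0.9 kcal/mol in the median, more than the 0.5 kcal/mol of a difference but short of double; whether the harmonic treatment is right in itself, these counts do not say.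

Carried over unchanged, this pair's difference would be off by 2.1 kcal/mol, outside the 1.0 kcal/mol allowed; the 3-methoxyphenyl member lies lower in electronic energy, while in free energy no lower member can be named.

How often such an estimate holds was counted on some computed cases of the class; for further cases it may hold less often.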